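`C[CH:8]=[N+:9]=[N-:7].C1CC[C:4](=[S:5])CC1`

Start with the groups around the reacting atoms. C8 of `C[CH:8]=[N+:9]=[N-:7]` carries a methyl group and one hydrogen, and it is joined to the central nitrogen N9, which in turn is joined to the terminal nitrogen N7. N9 bears the formal positive charge and N7 the formal negative charge. In `[S:5]=[C:4]1CCCCC1`, C4 belongs to a ring of six carbon atoms, has a methylene group on each side, and holds S5 by a double bond. Written out with labels, the step is `C[CH:8]=[N+:9]=[N-:7].C1CC[C:4](=[S:5])CC1>>C[C@H:8]1[N:9]=[N:7][C:4]2(CCCCC2)[S:5]1`.

As drawn, from left to right, this step is a 1,3-dipolar cycloaddition of a diazo compound to a thiocarbonyl group.

As drawn, two bonds form: C8-S5 and N7-C4. C8-N9 drops to a single bond, and so does S5-C4. Sulfur ends up on the carbon that carries the methyl group, and the terminal nitrogen ends up on the ring carbon. The methyl group and the hydrogen on C8 stay in place, and the ring of six carbon atoms comes through the drawing intact.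

The product holds a new ring of five atoms. That ring runs through C8, S5, C4, N7 and N9, and C4 is shared with the ring of six carbon atoms.

Two conventions come in here. By bond order is meant the Wiberg bond order in the IAO basis, by charge the IAO charge. What follows is electronic energy at B3LYP-D3(BJ)/def2-SVP in the gas phase wherever nothing else is named, with each barrier counted from the complex of the two partners.

The bonds to look at on the climb are C8-S5 and N7-C4. 26% into the stretch of the path in which the bonds change, the electronic energy at B3LYP-D3(BJ)/def2-SVP in the gas phase stands at 4.5 kcal/mol above the complex of the two partners; C8-S5 is 2.69 Å long (bond order 0.15), N7-C4 is 2.42 Å long (0.16).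

Where along the path does the transition state lie? The transition state comes at 41% of the stretch of the path in which the bonds change.

How high does it stand? The calculation finds a barrier in electronic energy above the complex of the two partners at B3LYP-D3(BJ)/def2-SVP in the gas phase that comes to 5.7 kcal/mol. Beside it stands a barrier in electronic energy above the complex of the two partners at ωB97M-V/def2-TZVP//B3LYP-D3(BJ)/def2-SVP in the gas phase that comes to 7.0 kcal/mol.

How far have C8-S5 and N7-C4 come in bond order at that point? The two forming bonds have made 28% of their change in bond order at the transition state, on average: by that measure (under 40% early, over 60% late) it is early; where it lies on the way, in per cent of the stretch, is another measure.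

Which of the two has come further there? C8-S5 and N7-C4 are about equally far along at the transition state.

Do C8-S5 and N7-C4 change together along the path, or one after the other? Along the path C8-S5 and N7-C4 change together.

At what point does each of them reach the middle of its change? C8-S5 reaches half of its change at 55% of the stretch of the path in which the bonds change, and N7-C4 reaches half of its change at 58% of that stretch.

The descent from the transition state comes next, with C8-S5 and N7-C4 again the bonds to look at. 96% into the stretch of the path in which the bonds change, the electronic energy at B3LYP-D3(BJ)/def2-SVP in the gas phase stands at 20.9 kcal/mol below the complex of the two partners; C8-S5 is 1.95 Å long (bond order 0.90), N7-C4 is 1.58 Å long (0.90). The point at 96% of that stretch is not the path's end: its energy stands 6.7 kcal/mol above the minimum at the product end of the path. The step has a -27.6 kcal/mol reaction energy in electronic energy between the minima at the two ends of the path at B3LYP-D3(BJ)/def2-SVP in the gas phase. For steps of this kind the more reliable ωB97M-V/def2-TZVP puts the reaction energy about 8 kcal/mol lower than B3LYP-D3(BJ)/def2-SVP does, which would make it about -36 kcal/mol for this step.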